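Question: for the endo addition of `[CH2:4]=[CH:1]C=O` to `Br[c:8]1[cH:5][cH:9]o[cH:3]1`, how high is the barrier at each of six levels of theory when all of them use the same set of optimised structures?

At the saddle point the reacting atoms C9, C5, C8, C3, C1 and C4 form a ring of six. Four of them belong to the bromofuran `Br[c:8]1[cH:5][cH:9]o[cH:3]1`, where C8 carries the bromine and the ring oxygen joins C9 to C3. The other two are the alkene carbons of `O=C[CH:1]=[CH2:4]`, where C1 bears the aldehyde group and C4 is the methylene end. Two bonds form: C9-C4 is a new bond and C3-C1 is a new bond. Inside the furan, C9-C5 drops to a single bond, C8-C3 drops to a single bond, and C5-C8 rises to a double bond. In the alkene, C4-C1 drops to a single bond. The result is the oxygen-bridged bicycle `O=C[C@H:1]1[C@@H:3]2O[C@@H:9]([CH:5]=[C:8]2Br)[CH2:4]1`, with the aldehyde group on C1 and the bromine still on C8. The transition state is endo, and the aldehyde partner is s-cis.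

The saddle point and the minima on both sides were optimised at B3LYP-D3(BJ)/def2-SVP in the gas phase; each further level is a single point on those structures. What does each level make of the climb, and how large is the distance of each from the value of the geometry's own level? One convention comes before any energy: barriers are counted from the separated molecules; unless something else is named they are given in electronic energy, in the gas phase, at B3LYP-D3(BJ)/def2-SVP.

For the climb to this saddle point, the barrier in electronic energy above the separated molecules in the gas phase, always with the saddle point and the minima on both sides as optimised at B3LYP-D3(BJ)/def2-SVP, comes to 12.6 kcal/mol at B3LYP-D3(BJ)/def2-SVP, 21.3 kcal/mol at B3LYP/def2-SVP, 12.2 kcal/mol at B3LYP-D3(BJ)/6-31G(d), 14.3 kcal/mol at M06-2X/6-31G(d), 15.8 kcal/mol at ωB97X-D/def2-SVP and 19.2 kcal/mol at ωB97X-D/def2-TZVP.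

Next come the reaction energies, level by level. The geometry's own level yields a reaction energy of -10.8 kcal/mol in electronic energy between the separate, relaxed molecules of the two sides at B3LYP-D3(BJ)/def2-SVP in the gas phase. The single point with the same basis set has a reaction energy of -2.6 kcal/mol in electronic energy between the separate, relaxed molecules of the two sides at B3LYP/def2-SVP//B3LYP-D3(BJ)/def2-SVP in the gas phase. Then comes a reaction energy of -12.6 kcal/mol in electronic energy between the separate, relaxed molecules of the two sides at B3LYP-D3(BJ)/6-31G(d)//B3LYP-D3(BJ)/def2-SVP in the gas phase. The fourth level returns a reaction energy of -16.8 kcal/mol in electronic energy between the separate, relaxed molecules of the two sides at M06-2X/6-31G(d)//B3LYP-D3(BJ)/def2-SVP in the gas phase. The remaining pair of levels has a reaction energy of -16.3 kcal/mol in electronic energy between the separate, relaxed molecules of the two sides at ωB97X-D/def2-SVP//B3LYP-D3(BJ)/def2-SVP in the gas phase and a reaction energy of -12.0 kcal/mol in electronic energy between the separate, relaxed molecules of the two sides at ωB97X-D/def2-TZVP//B3LYP-D3(BJ)/def2-SVP in the gas phase.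

Now the shifts of the barrier, in the same order. Set against B3LYP-D3(BJ)/def2-SVP, B3LYP/def2-SVP//B3LYP-D3(BJ)/def2-SVP raises the barrier, counted from the separated molecules, by 8.8 kcal/mol, both in electronic energy in the gas phase. Set against B3LYP-D3(BJ)/def2-SVP, B3LYP-D3(BJ)/6-31G(d)//B3LYP-D3(BJ)/def2-SVP moves the barrier, counted from the separated molecules, by 0.4 kcal/mol, which counts as about the same, both in electronic energy in the gas phase. Set against B3LYP-D3(BJ)/def2-SVP, M06-2X/6-31G(d)//B3LYP-D3(BJ)/def2-SVP raises the barrier, counted from the separated molecules, by 1.8 kcal/mol, both in electronic energy in the gas phase. Set against B3LYP-D3(BJ)/def2-SVP, ωB97X-D/def2-SVP//B3LYP-D3(BJ)/def2-SVP raises the barrier, counted from the separated molecules, by 3.3 kcal/mol, both in electronic energy in the gas phase. Set against B3LYP-D3(BJ)/def2-SVP, ωB97X-D/def2-TZVP//B3LYP-D3(BJ)/def2-SVP raises the barrier, counted from the separated molecules, by 6.7 kcal/mol, both in electronic energy in the gas phase.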